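`COC(=O)C[C:1]#[N+:6][S-:3].COC(=O)[C:8]#[N:7]`

Methyl ester groups sit close to both reacting carbons: C1 carries one through a methylene link, and C8 is bonded straight to the carbonyl carbon of the other, in `COC(=O)C[C:1]#[N+:6][S-:3].COC(=O)[C:8]#[N:7]>>COC(=O)C[c:1]1[n:6][s:3][c:8](C(=O)OC)[n:7]1`.

The step drawn here, read from left to right, is a 1,3-dipolar cycloaddition of a nitrile sulfide to a cyano group.

The molecule `COC(=O)C[C:1]#[N+:6][S-:3]` is the nitrile sulfide: C1 is triple-bonded to N6, which carries a formal positive charge, and N6 is bonded to S3, which carries a formal negative charge. Its partner `COC(=O)[C:8]#[N:7]` holds the cyano group, with C8 triple-bonded to N7. The product side is one molecule, `COC(=O)C[c:1]1[n:6][s:3][c:8](C(=O)OC)[n:7]1`, an uncharged five-membered ring running C1, N6, S3, C8, N7 and back to C1. Two bonds are new there: C1-N7 joins the nitrile sulfide carbon to the cyano nitrogen, and S3-C8 joins the sulfur to the cyano carbon. No atom leaves, and no pair of atoms bonded on the left is parted on the right. C1-N6 and N7-C8, triple bonds on the left, stand as double bonds in one drawing of the ring. Each of S3 and N7 has one neighbour on the left and two in the ring. The formal charges on N6 and S3 are gone.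

By reaction energy is meant the difference between the separate, relaxed molecules of the two sides; all energies are electronic energies in the gas phase; one set of geometries, optimised at B3LYP-D3(BJ)/def2-SVP, serves both levels. For this step the calculation gives a reaction energy of -53.5 kcal/mol at B3LYP/def2-SVP and of -59.8 kcal/mol at B3LYP-D3(BJ)/def2-SVP, a shift of -6.3 kcal/mol. In this class, with 68 steps counted, the shift has its median at -7.0 kcal/mol; -7.9 kcal/mol to -5.9 kcal/mol holds eight of ten; among those counted, this step lies inside that span. For a further step in this class, the reaction energy at B3LYP-D3(BJ)/def2-SVP is estimated as the one at B3LYP/def2-SVP less 7.0 kcal/mol; 1.1 kcal/mol is the margin, that span's farthest reach from its median; what the margin covers is the shift's spread among the counted steps, not the error of either level. This step by the rule: -53.5 kcal/mol less 7.0 kcal/mol comes to -60.5 kcal/mol, against -59.8 kcal/mol at B3LYP-D3(BJ)/def2-SVP; the two values lie 0.7 kcal/mol apart, inside the margin; the rule aside, 6.3 kcal/mol separates the value at B3LYP/def2-SVP from the value at B3LYP-D3(BJ)/def2-SVP.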